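A silyl group and a methyl group sit at the two ends of the three-carbon chain in `C/[CH:6]=[CH:4]/[CH2:2][SiH2:7]c1ccc(C(F)(F)F)cc1>>C[C@H:6]([CH:4]=[CH2:2])[SiH2:7]c1ccc(C(F)(F)F)cc1`. As drawn, from left to right, this step is a 1,3-silyl shift of an allylsilane.

What is the reactant? It is a silane whose silicon, Si7, bears two hydrogens, a benzene ring and the methylene carbon C2. The benzene ring carries a trifluoromethyl group para to silicon. C2 is singly bonded to C4, and C4 is doubly bonded to C6. The double bond is drawn trans. C6 bears one hydrogen and the methyl group, C4 bears one hydrogen, and C2 bears two hydrogens. The reactant has no stereocentre.

Which atoms take part? The reacting atoms are Si7, C2, C4 and C6. The methyl group stays on C6 throughout. The trifluoromethyl group and the benzene ring stay where they are drawn, and the benzene ring stays on silicon, as do the two hydrogens.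

Which bonds change? Four bonds change in the same step. Si7-C2 breaks and Si7-C6 forms. C4-C6 drops to a single bond, and C2-C4 rises to a double bond. Silicon has four substituents on both sides of the arrow, and reactant and product are isomers.

What is new in the product? Silicon now stands on the carbon that carries the methyl group, and the chain ends in a vinyl group, with C2 as its methylene end. C6 bears four different groups, hydrogen, methyl, vinyl and silyl, and is a stereocentre, drawn with one configuration.

The geometries come from B3LYP-D3(BJ)/def2-SVP; the barriers, electronic energies in the gas phase, count from the reactant at its lowest located minimum. From B3LYP-D3(BJ)/def2-SVP to ωB97M-V/def2-TZVP this step's barrier goes from 48.8 kcal/mol to 46.0 kcal/mol: by -2.8 kcal/mol. Its class, 138 steps computed alike, has a median of -1.5 kcal/mol for that change, with eight of ten from -2.7 kcal/mol to 0.0 kcal/mol: this step lies under the lower end of that span. What to allow for on a next step of this class computed alike: 1.5 kcal/mol around the barrier at B3LYP-D3(BJ)/def2-SVP with the class's median added, as in eight of ten or more of these steps. On this step itself 48.8 kcal/mol with the median added gives 47.3 kcal/mol, 1.3 kcal/mol from the 46.0 kcal/mol at ωB97M-V/def2-TZVP: within that allowance; the allowance is the longer of the span's two sides, so a step beyond the span's nearer end can still lie within the allowance; without the median added the miss is 2.8 kcal/mol; this step is one of the 138 steps counted.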